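`Br[C:9]([CH:3]=[CH2:1])=[CH2:6].C1CC1[CH:4]=[O:7]>>Br[C:9]1=[CH:3][CH2:1][O:7][C@@H:4](C2CC2)[CH2:6]1`

`C[C:9]([CH:3]=[CH2:1])=[CH2:6].C1CC1[CH:4]=[O:7]>>C[C:9]1=[CH:3][CH2:1][O:7][C@H:4](C2CC2)[CH2:6]1`

The two reactions drawn here belong to one class: read from left to right, each is a hetero-Diels-Alder reaction of a diene with a heterodienophile.

Single change between the two reactions: the group on C9, a bromine atom in the bromo member and a methyl group in the methyl member. Everything else is shared. The products are drawn with opposite configurations at C4, but the hand is arbitrary: each reaction gives both enantiomers. Each member starts from a butadiene, the four-carbon chain C1, C3, C9, C6, with double bonds C3-C1 and C6-C9 and a terminal methylene at C1 and at C6. The partner in both members is the same aldehyde, cyclopropanecarbaldehyde: C4 is the carbonyl carbon, carrying the cyclopropyl ring, and O7 is the carbonyl oxygen. Two bonds form, C6-C4 and C1-O7, and no bond breaks outright. C3-C1, C6-C9 and C4-O7 each drop to a single bond, and C9-C3 rises to a double bond. Where the group sits: C9 itself forms neither new bond. It is an inner diene carbon, directly bonded to C3 and to C6, and C6 is one end of the new C6-C4 bond. The products are six-membered rings holding O7, C1, C3, C9, C6 and C4: dihydropyrans with the cyclopropyl ring on C4 and the bromine atom or the methyl group on C9, now a ring alkene carbon.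

Electronic energy and the gas phase apply to every barrier here; the zero of both barriers is the separated molecules; one set of geometries, from B3LYP-D3(BJ)/def2-SVP, serves both levels; a gap is called only where it is larger than 1.0 kcal/mol.

The bromo member comes to a barrier of 28.9 kcal/mol at M06-2X/def2-TZVP, the methyl member to one of 30.0 kcal/mol, a gap of 1.1 kcal/mol with the bromo member as the lower.

For the bromo member the barrier at ωB97M-V/def2-TZVP is 28.7 kcal/mol, for the methyl member it is 29.5 kcal/mol: 0.8 kcal/mol apart, and so too close to call.

With the change of level the bromo member's barrier moves by -0.2 kcal/mol and the methyl member's by -0.5 kcal/mol; the methyl member's barrier less the bromo member's makes a gap of +1.1 kcal/mol before the change and of +0.8 kcal/mol after, a move of 0.3 kcal/mol.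

With 527 pairs of 530 reactions of this class counted, the median size of a barrier's move is 0.5 kcal/mol, that of a gap's move 0.2 kcal/mol; 0.4 kcal/mol or less is the move of eight gaps in ten; of the 379 pairs whose gap is called at M06-2X/def2-TZVP, the order at ωB97M-V/def2-TZVP is the same in 361, the reverse in none and too close to call in 18; the count takes in this pair too.

If a further pair of this class is in question, carry the gap over from M06-2X/def2-TZVP to ωB97M-V/def2-TZVP unchanged and allow 0.4 kcal/mol, which covers eight cases of ten; a single barrier is another matter: its median move, 0.5 kcal/mol, is at least twice the gap's, 0.2 kcal/mol; what is counted is what the change of level does to a pair's gap, not the error of either level.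

For this pair the gap's move is 0.3 kcal/mol: within the 0.4 kcal/mol that covers eight cases of ten; the bromo member has the lower barrier at M06-2X/def2-TZVP; at ωB97M-V/def2-TZVP the two are too close to call.

How often such an estimate holds was counted on some computed cases of the class; for further cases it may hold less often.

The members are compared by their exo transition states, and the endo ones are left out.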